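`C1CCC([C@@H:2]([CH:9]=[CH2:5])[S:3][C:8]#[N:1])C1>>C1CCC(/[CH:2]=[CH:9]\[CH2:5][N:1]=[C:8]=[S:3])C1`

`COC(=O)c1ccc([C@H:2]([CH:9]=[CH2:5])[S:3][C:8]#[N:1])cc1>>COC(=O)c1ccc(/[CH:2]=[CH:9]\[CH2:5][N:1]=[C:8]=[S:3])cc1`

One class holds both reactions shown: taken from left to right as drawn, either one is a [3,3]-sigmatropic rearrangement of an allylic cyanate or thiocyanate to an isocyanate or isothiocyanate.

The cyclopentyl member and the 4-(methoxycarbonyl)phenyl member share one reacting chain of atoms, labelled alike in both: N1, C8, S3, C2, C9 and C5. On the left-hand side of each reaction stands an allylic thiocyanate. C2 carries S3, S3 is singly bonded to C8, and C8 ends in a triple bond to N1; C2 is also singly bonded to C9, and C9 is joined by a double bond to the terminal methylene carbon C5. On the right-hand side of each stands an allylic isothiocyanate. The same change of bonds applies to both members. N1-C5 forms and is new on the right-hand side, while S3-C2 breaks and is gone. C8-S3 rises to a double bond, C2-C9 rises to a double bond, and C9-C5 drops to a single bond. N1-C8, a triple bond on the left-hand side, is a double bond on the right-hand side.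

The group on C2 is what differs. In the cyclopentyl member it is a saturated five-membered carbon ring; in the 4-(methoxycarbonyl)phenyl member it is a six-membered benzene ring with a methyl ester at the para position. On both sides of each reaction this group is bonded directly to C2, an atom whose bonds change. C2 and C9 stand between the group and C5, the atom that receives N1.

Only the level changes; the reaction energies stay electronic and in the gas phase; reactants and products keep the structures optimised at B3LYP-D3(BJ)/def2-SVP, at whichever level their energy is computed; lower means further towards the negative; at 1.0 kcal/mol or less apart, two reaction energies are too close to call; for both members the reaction energy is taken between the reactant and the product, each at its lowest located minimum, right-hand side less left-hand side.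

At M06-2X/def2-TZVP, -5.0 kcal/mol is computed as the reaction energy of the cyclopentyl member, -9.1 kcal/mol as that of the 4-(methoxycarbonyl)phenyl member; the 4-(methoxycarbonyl)phenyl member's reaction energy is the lower of the two, by 4.1 kcal/mol.

At ωB97M-V/def2-TZVP the cyclopentyl member shows a reaction energy of -3.2 kcal/mol, the 4-(methoxycarbonyl)phenyl member one of -6.6 kcal/mol; the two differ by 3.4 kcal/mol, with the 4-(methoxycarbonyl)phenyl member the lower.

Run the 4-(methoxycarbonyl)phenyl member's reaction forwards and the cyclopentyl member's backwards, on paper: the energy of that exchange is the 4-(methoxycarbonyl)phenyl member's reaction energy less the cyclopentyl member's.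

Putting ωB97M-V/def2-TZVP in place of M06-2X/def2-TZVP shifts the cyclopentyl member's reaction energy by +1.8 kcal/mol and the 4-(methoxycarbonyl)phenyl member's by +2.5 kcal/mol: the difference goes from -4.1 kcal/mol to -3.4 kcal/mol, a change of 0.7 kcal/mol.

For this class the count runs over 206 pairs, which draw on 148 reactions: the median shift of a reaction energy is 1.7 kcal/mol in size, the median change of a difference 0.4 kcal/mol; eight in ten differences change by 0.7 kcal/mol or less; ranking is possible at M06-2X/def2-TZVP for 148 pairs: at ωB97M-V/def2-TZVP the ranking comes out the same in 142, opposite in none, too close to call in 6; this pair is part of that count.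

If the pair is a new one of this class, carry the difference at M06-2X/def2-TZVP over unchanged; eight times out of ten the difference at ωB97M-V/def2-TZVP lies within 0.7 kcal/mol of that; of the 148 ranked pairs the ranking survives in 142; single reaction energies are shifted at least twice as much, 1.7 kcal/mol against 0.4 kcal/mol in the median; whether either level is right in itself, these counts do not say.

This pair's own difference changes by 0.7 kcal/mol between the two settings, within the rule's 0.7 kcal/mol; and the 4-(methoxycarbonyl)phenyl member keeps the lower reaction energy from M06-2X/def2-TZVP to ωB97M-V/def2-TZVP.

How often such an estimate holds was counted on some computed cases of the class; for further cases it may hold less often.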